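Look at what sits on the reacting atoms in `CC[C:7]#[N+:9][CH2-:6].C1CO[CH:4]=[CH:2]C1>>CC[C:7]1=[N:9][CH2:6][C@H:2]2CCCO[C@@H:4]12`. C7 carries an ethyl group and is triple-bonded to N9, which has the formal positive charge. C6 is a methylene end with the formal negative charge. The partner is a six-membered ring with one oxygen. Its C4 carries that ring oxygen, and its C2 carries a ring methylene. As drawn, from left to right, this step is a 1,3-dipolar cycloaddition of a nitrile ylide to an alkene. C7-C4 and C6-C2 are the new bonds, C4-C2 drops to a single bond, and C7-N9 drops to a double bond. The product has a new five-membered ring fused to the oxygen ring.

The forecaster reasoned that the occupied orbital of the ylide and the empty orbital of the alkene should control the step. The forecaster thought the oxygen on C4 would raise that empty orbital, which should worsen the match. It judged that the substituted ring alkene would add some resistance. The forecaster reasoned that the ylide is a high-energy species, so the step should still be fast. It expected a barrier somewhat above that of a simple activated alkene. On the energy released, the forecaster reasoned that the new sigma bonds should outweigh the lost pi bond and the weak ylide pi system. It expected the formal charges to vanish and energy to be released.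

To put a figure on the climb, the level is ωB97M-V/def2-TZVP//B3LYP-D3(BJ)/def2-SVP in the gas phase, the energies are given in electronic energy and a barrier is counted from the separated molecules, unless something else is named. The calculation arrives at a barrier of 12.0 kcal/mol in electronic energy above the separated molecules at ωB97M-V/def2-TZVP//B3LYP-D3(BJ)/def2-SVP in the gas phase. The blind forecast of 12.0 kcal/mol for the barrier in electronic energy above the separated molecules at ωB97M-V/def2-TZVP//B3LYP-D3(BJ)/def2-SVP in the gas phase was exactly right, which counts as a hit.

With zero-point energy included, the step shows a barrier of 12.7 kcal/mol in electronic energy with zero-point energy above the separated molecules at ωB97M-V/def2-TZVP//B3LYP-D3(BJ)/def2-SVP in the gas phase. Enthalpy comes next, with a barrier of 12.4 kcal/mol in enthalpy above the separated molecules at ωB97M-V/def2-TZVP//B3LYP-D3(BJ)/def2-SVP in the gas phase. The free energy of activation is the free-energy gap between the saddle point and the separated molecules, the quantity that governs the rate of the step. The first free-energy figure is a barrier of 25.0 kcal/mol in free energy (harmonic, 1 atm) above the separated molecules at ωB97M-V/def2-TZVP//B3LYP-D3(BJ)/def2-SVP in the gas phase. At B3LYP-D3(BJ)/def2-SVP in the gas phase, free energy (harmonic, 1 atm) in place of electronic energy raises the barrier, counted from the separated molecules, by 13.0 kcal/mol. Treating the low modes differently gives a barrier of 25.7 kcal/mol in free energy (low modes after Grimme, 1 atm) above the separated molecules at ωB97M-V/def2-TZVP//B3LYP-D3(BJ)/def2-SVP in the gas phase. A change of standard state gives a barrier of 23.1 kcal/mol in free energy (harmonic, 1 M) above the separated molecules at ωB97M-V/def2-TZVP//B3LYP-D3(BJ)/def2-SVP in the gas phase. Both changes at once give a barrier of 23.8 kcal/mol in free energy (low modes after Grimme, 1 M) above the separated molecules at ωB97M-V/def2-TZVP//B3LYP-D3(BJ)/def2-SVP in the gas phase.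

Now keep the geometries and change the method. The barrier in electronic energy above the separated molecules in the gas phase, always with the saddle point and the minima on both sides as optimised at B3LYP-D3(BJ)/def2-SVP, comes to 8.5 kcal/mol at B3LYP-D3(BJ)/def2-SVP, 11.0 kcal/mol at B3LYP-D3(BJ)/def2-TZVP, 12.1 kcal/mol at ωB97X-D/6-311+G(d,p), 13.4 kcal/mol at ωB97X-D/def2-TZVP and 12.0 kcal/mol at ωB97M-V/def2-TZVP. Staying with the same functional, with B3LYP-D3(BJ)/def2-SVP as the reference, B3LYP-D3(BJ)/def2-TZVP//B3LYP-D3(BJ)/def2-SVP gives a barrier, counted from the separated molecules, that is 2.5 kcal/mol higher, in electronic energy in the gas phase. Turning to the other functional, with B3LYP-D3(BJ)/def2-SVP as the reference, ωB97X-D/6-311+G(d,p)//B3LYP-D3(BJ)/def2-SVP gives a barrier, counted from the separated molecules, that is 3.6 kcal/mol higher, in electronic energy in the gas phase. With the other basis set for that functional, with B3LYP-D3(BJ)/def2-SVP as the reference, ωB97X-D/def2-TZVP//B3LYP-D3(BJ)/def2-SVP gives a barrier, counted from the separated molecules, that is 4.9 kcal/mol higher, in electronic energy in the gas phase.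

Solvent comes in last, and at B3LYP-D3(BJ)/def2-SVP, in electronic energy, a conductor-like polarizable continuum model of toluene in place of the gas phase raises the barrier, counted from the separated molecules, by 1.3 kcal/mol. Beside it, at B3LYP-D3(BJ)/def2-SVP, in electronic energy, the SMD (solvation model based on density) continuum model of toluene in place of the gas phase raises the barrier, counted from the separated molecules, by 2.1 kcal/mol. Changing the solvent, at B3LYP-D3(BJ)/def2-SVP, in electronic energy, a conductor-like polarizable continuum model of acetonitrile in place of the gas phase raises the barrier, counted from the separated molecules, by 2.3 kcal/mol. Likewise, at B3LYP-D3(BJ)/def2-SVP, in electronic energy, the SMD (solvation model based on density) continuum model of acetonitrile in place of the gas phase raises the barrier, counted from the separated molecules, by 3.0 kcal/mol.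

The path closes with a reaction energy of -68.3 kcal/mol in electronic energy between the minima at the two ends of the path at ωB97M-V/def2-TZVP//B3LYP-D3(BJ)/def2-SVP in the gas phase. Its ends also show a reaction energy of -59.6 kcal/mol in electronic energy between the minima at the two ends of the path at B3LYP-D3(BJ)/def2-SVP in the gas phase. The step has a reaction energy of -73.5 kcal/mol in electronic energy between the separate, relaxed molecules of the two sides at ωB97M-V/def2-TZVP//B3LYP-D3(BJ)/def2-SVP in the gas phase. The blind forecast of -57.0 kcal/mol for the reaction energy in electronic energy between the separate, relaxed molecules of the two sides at ωB97M-V/def2-TZVP//B3LYP-D3(BJ)/def2-SVP in the gas phase was 16.5 kcal/mol too high.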